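`C[C@@:4]1(c2ccncc2)[CH2:9][CH:1]=[N:5]1`

A: When somebody quotes "the barrier" for this step, which of the possible numbers do they mean?

B: Start with the drawing and leave the numbers aside for a moment. The ring has four atoms: C4, C9, C1 and N5. C4 carries a methyl group and a pyridine ring, attached through the carbon opposite the pyridine nitrogen, and it is a stereocentre as drawn. Next to it stands C9, a methylene. C1 bears one hydrogen and is double-bonded to N5, and N5 is joined back to C4. The step as drawn is `C[C@@:4]1(c2ccncc2)[CH2:9][CH:1]=[N:5]1>>C/[C:4](c1ccncc1)=[N:5]\[CH:1]=[CH2:9]`.

The step drawn here, read from left to right, is a four-electron ring opening of a 1-azetine.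

Read the two sides against each other. C9-C4 breaks. C9-C1 rises to a double bond, N5-C4 rises to a double bond, and C1-N5 drops to a single bond. The methyl group and the pyridine ring stay on C4, and the ring has become an open chain with C9 as its methylene end.

How high is the saddle point on the way there? And does that height stay one number when we change the kind of energy, or the point from which we count?

What follows is electronic energy at ωB97M-V/def2-TZVP on geometries from B3LYP-D3(BJ)/def2-SVP in the gas phase wherever nothing else is named, with each barrier counted from the reactant at its lowest located minimum. On that footing, the ring opening carries a barrier of 36.7 kcal/mol in electronic energy above the reactant at its lowest located minimum at ωB97M-V/def2-TZVP//B3LYP-D3(BJ)/def2-SVP in the gas phase.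

The bare electronic energy is where the kinds of energy begin. Zero-point energy comes next: going from electronic energy to electronic energy with zero-point energy at B3LYP-D3(BJ)/def2-SVP in the gas phase lowers the barrier, counted from the reactant at its lowest located minimum, by 1.5 kcal/mol. For this kind the step has a barrier of 35.2 kcal/mol in electronic energy with zero-point energy above the reactant at its lowest located minimum at ωB97M-V/def2-TZVP//B3LYP-D3(BJ)/def2-SVP in the gas phase. Enthalpy is the following kind, and here the step has a barrier of 35.2 kcal/mol in enthalpy above the reactant at its lowest located minimum at ωB97M-V/def2-TZVP//B3LYP-D3(BJ)/def2-SVP in the gas phase. Free energy brings a barrier of 35.3 kcal/mol in free energy (harmonic, 1 atm) above the reactant at its lowest located minimum at ωB97M-V/def2-TZVP//B3LYP-D3(BJ)/def2-SVP in the gas phase.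

The treatment of low modes after Grimme gives each vibration an entropy between that of a harmonic oscillator and that of a free rotor, closer to the rotor the softer the vibration, while zero-point energy and enthalpy stay harmonic. Treated that way, the step has a barrier of 35.3 kcal/mol in free energy (low modes after Grimme, 1 atm) above the reactant at its lowest located minimum at ωB97M-V/def2-TZVP//B3LYP-D3(BJ)/def2-SVP in the gas phase.

The standard state is the remaining choice. Changing it gives a barrier of 35.3 kcal/mol in free energy (harmonic, 1 M) above the reactant at its lowest located minimum at ωB97M-V/def2-TZVP//B3LYP-D3(BJ)/def2-SVP in the gas phase. The same change under the Grimme treatment gives a barrier of 35.3 kcal/mol in free energy (low modes after Grimme, 1 M) above the reactant at its lowest located minimum at ωB97M-V/def2-TZVP//B3LYP-D3(BJ)/def2-SVP in the gas phase.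

Where does the count begin? One molecule reacts here, so it begins at a minimum of that molecule. A second zero stands beside the first, and the calculation also reports a barrier of 36.7 kcal/mol in electronic energy above the minimum at the reactant end of the path at ωB97M-V/def2-TZVP//B3LYP-D3(BJ)/def2-SVP in the gas phase.

That leaves where the step leads. The ring opening has a reaction energy in electronic energy between the minima at the two ends of the path at ωB97M-V/def2-TZVP//B3LYP-D3(BJ)/def2-SVP in the gas phase that comes to -4.5 kcal/mol. It also has a reaction energy in electronic energy between the minima at the two ends of the path at B3LYP-D3(BJ)/def2-SVP in the gas phase that comes to -10.5 kcal/mol.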